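I start with what is drawn. The reactant is `C[c:5]1[n:9][cH:4][c:6](O)[n:1]1N`. It is a five-membered ring. C5 carries a methyl group and sits between N9 and N1. N1 carries an amino group. C6 carries a hydroxyl group and is bonded to N1 and to C4. C4 has one hydrogen and lies between N9 and C6.

Now the product, `C[C:5]1=[N:9][CH:4]1/[C:6](O)=[N:1]/N`. I see a three-membered ring made of C5, N9 and C4. The methyl group is still on C5. C6 now hangs outside that ring, attached to C4, with its hydroxyl group and with N1, which keeps the amino group.

Which bonds have to change? I go through them one at a time. C5-C4 forms, and that closes the small ring. N1-C5 breaks, and that opens the old ring. One bond forms, one bond breaks. I commit to that as the core of the step.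

The structures of the saddle point and of the two minima beside it were optimised at B3LYP-D3(BJ)/def2-SVP. Every other level is a single point on those structures.

What stays open? How high is the climb to the saddle point? How high does the product end lie? How much does the answer differ when the level is changed?

I need a convention now: energies are given in electronic energy at B3LYP-D3(BJ)/def2-SVP in the gas phase, unless something else is named, and a barrier is counted from the minimum at the reactant end of the path.

At the geometry's own level the calculation gives an 88.0 kcal/mol barrier in electronic energy above the minimum at the reactant end of the path at B3LYP-D3(BJ)/def2-SVP in the gas phase. The ends of the path are separated by a 39.7 kcal/mol reaction energy in electronic energy between the minima at the two ends of the path at B3LYP-D3(BJ)/def2-SVP in the gas phase.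

I take away the dispersion term and keep the rest. The single points yield an 87.3 kcal/mol barrier in electronic energy above the minimum at the reactant end of the path at B3LYP/def2-SVP//B3LYP-D3(BJ)/def2-SVP in the gas phase. For the correction itself, at B3LYP-D3(BJ)/def2-SVP, in electronic energy, the D3(BJ) dispersion term moves the barrier, counted from the minimum at the reactant end of the path, by 0.7 kcal/mol, which counts as about the same.

Next level. I find an 87.9 kcal/mol barrier in electronic energy above the minimum at the reactant end of the path at M06-2X/def2-TZVP//B3LYP-D3(BJ)/def2-SVP in the gas phase, beside a 35.3 kcal/mol reaction energy in electronic energy between the minima at the two ends of the path at M06-2X/def2-TZVP//B3LYP-D3(BJ)/def2-SVP in the gas phase. Set against B3LYP-D3(BJ)/def2-SVP, M06-2X/def2-TZVP//B3LYP-D3(BJ)/def2-SVP moves the barrier, counted from the minimum at the reactant end of the path, by 0.2 kcal/mol, which counts as about the same, both in electronic energy in the gas phase.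

One level is left. It returns an 86.2 kcal/mol barrier in electronic energy above the minimum at the reactant end of the path at ωB97M-V/def2-TZVP//B3LYP-D3(BJ)/def2-SVP in the gas phase, with a 34.9 kcal/mol reaction energy in electronic energy between the minima at the two ends of the path at ωB97M-V/def2-TZVP//B3LYP-D3(BJ)/def2-SVP in the gas phase. Set against B3LYP-D3(BJ)/def2-SVP, ωB97M-V/def2-TZVP//B3LYP-D3(BJ)/def2-SVP lowers the barrier, counted from the minimum at the reactant end of the path, by 1.9 kcal/mol, both in electronic energy in the gas phase.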